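A: Take `CCC[C:3](=[CH2:5])[CH2:7][S:8][C:4]#[N:9]>>CCC[C:3]([CH2:5][N:9]=[C:4]=[S:8])=[CH2:7]`. N9-C5 has to form and S8-C7 has to break.

B: Sulfur ends up bound to C4 alone, and nitrogen takes up C5?

A: Yes. C5 is the methylene end of the double bond on C3, C7 is the methylene that carries S8, and N9 is the nitrogen of the cyano group. In the drawing, C3-C5 drops to a single bond, C7-C3 rises to a double bond, and C4-S8 rises to a double bond. N9-C4 goes from a triple bond to a double bond. The propyl chain stays on C3.

A: The step drawn here, read from left to right, is a [3,3]-sigmatropic rearrangement of an allylic cyanate or thiocyanate to an isocyanate or isothiocyanate.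

B: What do the reacting atoms look like at the transition state?

A: At the saddle point they form a ring of six atoms: C3, C5, N9, C4, S8 and C7.

B: At which level was that structure found?

A: The saddle point and the minima on both sides were optimised at B3LYP-D3(BJ)/def2-SVP, in the gas phase. Every other level here is a single point on those geometries.

B: What is open, then? How far does the barrier differ from level to level? And what becomes of the reaction energy?

A: Before any energy, the convention: unless something else is named, barriers are counted from the reactant at its lowest located minimum and given in electronic energy, in the gas phase, at B3LYP-D3(BJ)/def2-SVP.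

B: Begin with M06-2X/6-31G(d). What does going there from the geometry's own level do to the barrier?

A: With B3LYP-D3(BJ)/def2-SVP as the reference, M06-2X/6-31G(d)//B3LYP-D3(BJ)/def2-SVP gives a barrier, counted from the reactant at its lowest located minimum, that is 6.4 kcal/mol higher, in electronic energy in the gas phase.

B: Now the same name with another basis set, M06-2X/def2-TZVP.

A: With B3LYP-D3(BJ)/def2-SVP as the reference, M06-2X/def2-TZVP//B3LYP-D3(BJ)/def2-SVP gives a barrier, counted from the reactant at its lowest located minimum, that is 7.8 kcal/mol higher, in electronic energy in the gas phase.

B: Next, another functional on the basis set of the geometry's own level: PBE0-D3(BJ)/def2-SVP.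

A: With B3LYP-D3(BJ)/def2-SVP as the reference, PBE0-D3(BJ)/def2-SVP//B3LYP-D3(BJ)/def2-SVP gives a barrier, counted from the reactant at its lowest located minimum, that is 3.4 kcal/mol higher, in electronic energy in the gas phase.

B: That leaves ωB97X-D/6-311+G(d,p) and ωB97X-D/def2-TZVP.

A: Taking them one at a time, with B3LYP-D3(BJ)/def2-SVP as the reference, ωB97X-D/6-311+G(d,p)//B3LYP-D3(BJ)/def2-SVP gives a barrier, counted from the reactant at its lowest located minimum, that is 7.5 kcal/mol higher, in electronic energy in the gas phase. For the second of the two, with B3LYP-D3(BJ)/def2-SVP as the reference, ωB97X-D/def2-TZVP//B3LYP-D3(BJ)/def2-SVP gives a barrier, counted from the reactant at its lowest located minimum, that is 8.8 kcal/mol higher, in electronic energy in the gas phase.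

B: Those are the differences. What are the barriers themselves, in the same order of levels, with the geometry's own level at the head?

A: With the saddle point and the minima on both sides kept as optimised at B3LYP-D3(BJ)/def2-SVP, the barrier in electronic energy above the reactant at its lowest located minimum in the gas phase comes to 18.1 kcal/mol at B3LYP-D3(BJ)/def2-SVP, 24.5 kcal/mol at M06-2X/6-31G(d), 25.9 kcal/mol at M06-2X/def2-TZVP, 21.5 kcal/mol at PBE0-D3(BJ)/def2-SVP, 25.6 kcal/mol at ωB97X-D/6-311+G(d,p) and 26.9 kcal/mol at ωB97X-D/def2-TZVP.

B: Now the reaction energies. Where does the product stand against the reactant at each of these levels?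

A: Between `C=C(CCC)CSC#N` and `C=C(CCC)CN=C=S` the calculation finds a -12.3 kcal/mol reaction energy in electronic energy between the reactant and the product, each at its lowest located minimum at B3LYP-D3(BJ)/def2-SVP in the gas phase. The single points then open with a -8.2 kcal/mol reaction energy in electronic energy between the reactant and the product, each at its lowest located minimum at M06-2X/6-31G(d)//B3LYP-D3(BJ)/def2-SVP in the gas phase. Next comes a -6.7 kcal/mol reaction energy in electronic energy between the reactant and the product, each at its lowest located minimum at M06-2X/def2-TZVP//B3LYP-D3(BJ)/def2-SVP in the gas phase. Beside it stands a -13.3 kcal/mol reaction energy in electronic energy between the reactant and the product, each at its lowest located minimum at PBE0-D3(BJ)/def2-SVP//B3LYP-D3(BJ)/def2-SVP in the gas phase. Then there is a -8.2 kcal/mol reaction energy in electronic energy between the reactant and the product, each at its lowest located minimum at ωB97X-D/6-311+G(d,p)//B3LYP-D3(BJ)/def2-SVP in the gas phase. The last single point yields a -7.3 kcal/mol reaction energy in electronic energy between the reactant and the product, each at its lowest located minimum at ωB97X-D/def2-TZVP//B3LYP-D3(BJ)/def2-SVP in the gas phase.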